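The two reactants are `[H]/[N:4]=[C:6](\N)[C:3]#[C:5]C` and methane, `[CH4:2]`. In the first, C6 carries an amino group and the imine nitrogen N4, and it is joined to C3 of a triple bond. The other alkyne carbon, C5, bears a methyl group. Methane brings only C2 and its hydrogens, one of them H2.

Which bonds have to change to reach `C[C:5](=[C:3]=[C:6](N)[NH2:4])[CH3:2]`? C2-C5 forms and N4-H2 forms, while C2-H2 breaks. The triple bond C5-C3 drops to a double bond, C6-C3 rises to a double bond, and C6-N4 drops to a single bond. The reacting atoms C2, H2, N4, C6, C3 and C5 form a ring of six atoms at the transition state.

What would one expect from these structures alone? The forecaster reasoned that methane offers an unpolarized bond with no group to steady a developing charge on carbon. It thought that the methyl carbon would be a poor nucleophile, and that C5 with its methyl group would not be strongly electrophilic. The forecaster judged that the only help would come from the nitrogen groups on C6, which should make N4 ready to accept the hydrogen. Methane was expected to need heavy distortion, so a very high barrier was expected. On the sequence, the forecaster argued that N4 would pull on H2 before the carbon-carbon contact developed, since that pull should give C2 its nucleophilic character. Everything was expected to happen in a single stage with no intermediate. The forecaster assumed that unreactive partners and a strongly rearranged product should place the transition state late.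

Now to the calculation, and to its conventions: barriers are counted from the complex of the two partners; unless something else is named they are given in electronic energy, in the gas phase, at B3LYP-D3(BJ)/def2-SVP. In what follows, the bond orders are of Wiberg's kind, in the IAO basis and the charges are IAO charges.

Where do the three atoms C2, H2 and N4 stand on the reactant side of the path? 26% into the stretch of the path in which the bonds change, the electronic energy at B3LYP-D3(BJ)/def2-SVP in the gas phase stands at 38.8 kcal/mol above the complex of the two partners; C2-C5 is 2.39 Å long (bond order 0.08), N4-H2 is 1.61 Å long (0.14), C2-H2 is 1.13 Å long (0.79).

How high is the top? The saddle point shows a barrier in electronic energy above the complex of the two partners at B3LYP-D3(BJ)/def2-SVP in the gas phase that comes to 55.4 kcal/mol. A single-point energy on the same geometry yields a barrier in electronic energy above the complex of the two partners at ωB97M-V/def2-TZVP//B3LYP-D3(BJ)/def2-SVP in the gas phase that comes to 61.2 kcal/mol. On the height, the blind forecast of 55.0 kcal/mol for the barrier in electronic energy above the complex of the two partners at B3LYP-D3(BJ)/def2-SVP in the gas phase lies 0.4 kcal/mol under the calculated value and counts as a hit.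

Where along the path does this top lie? The transition state comes at 42% of the stretch of the path in which the bonds change. The blind forecast that the transition state would be late does not hold: judged by how far the bond changes have come, the transition state is central.

How do the three bonds to C2 and H2 compare at that point? C2-H2 and N4-H2 are about equally far along at the transition state, and at the transition state, N4-H2 is further along than C2-C5. Followed over the whole path, N4-H2 reaches half of its change at 39% of the stretch of the path in which the bonds change, whereas C2-C5 reaches half of its change at 52% of that stretch. As for the sequence, the blind forecast that N4-H2 would change before C2-C5 along the path has the numbers leaning its way: they put N4-H2 ahead, though not by enough on every measure for a firm call.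

What remains to look at is the carbon-carbon contact near the product end, with H2 now on nitrogen. 98% into the stretch of the path in which the bonds change, the electronic energy at B3LYP-D3(BJ)/def2-SVP in the gas phase stands at 24.2 kcal/mol above the complex of the two partners; C2-C5 is 1.72 Å long (bond order 0.92), N4-H2 is 1.00 Å long (0.87), C2-H2 is 2.07 Å long (0.02).

Is there any stop on the way between these points? The blind forecast that the path would run in one stage holds: the path has a single stage.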